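The forecaster thought first of a four-membered ring on seeing `[H]/N=[C:2](/C)[OH:3]` next to `C[CH2:4]CN`. It reasoned that C2, O3, H4 and C4 would have to sit in one small ring, and that the hydrogen transfer inside it would be squeezed into a tight angle. The forecaster argued that nothing in either molecule would ease this. It reasoned that the hydrogen would be leaving a saturated carbon with no neighbouring group able to take up a developing charge, and that the amino group would be too remote from C4 to help. The forecaster judged the hydroxyl group a poor leaving group unless it is being protonated. It reasoned that the proton would have to come from a strong, nonpolar bond to carbon, so that the transfer should be far gone before the oxygen would depart. The barrier was therefore expected to be very high. For the geometry, the forecaster pictured the carbon-oxygen bond stretched beyond its normal length, while the new carbon-carbon bond should still be long. The forecaster assumed that making and breaking would each be about equally advanced, and it expected an energy change close to neutral. The transition state should then be central.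

Note to self on the bookkeeping, read off the drawn reaction `[H]/N=[C:2](/C)[OH:3].C[CH2:4]CN>>[H]/N=[C:2](/C)[CH:4](C)CN.[OH2:3]`. Four bonds change. C4-C2 forms and H4-O3 forms. C4-H4 breaks and C2-O3 breaks. The products are `[H]/N=[C:2](/C)[CH:4](C)CN` and `O`, two molecules on each side. The double bond from C2 to nitrogen is drawn on both sides, and so is the methyl group on C2.

Now the saddle point itself. The reacting atoms form a ring of four there, and the calculation gives 2.20 Å for C4-C2 and 1.28 Å for H4-O3 and 1.38 Å for C4-H4 and 1.92 Å for C2-O3 at the transition state. Before any bond orders, what they mean here: the bond orders are of Wiberg's kind, in the IAO basis and the charges are IAO charges, at B3LYP-D3(BJ)/def2-SVP on the data set's geometries. On the two forming bonds, the bond order of C4-C2 at the transition state, 0.32, and that of H4-O3, 0.34, are about the same. On the two breaking bonds, the bond order of C4-H4 at the transition state, 0.37, and that of C2-O3, 0.39, are about the same. Turned into shares of the change: C4-C2 stands at 32% of its change in bond order at the transition state, and C2-O3 stands at 64% of its change in bond order. For the hydrogen's old bond, C4-H4 stands at 61% of its change in bond order. By these shares, breaking runs ahead of making, against the guess that they would be about equally advanced. The hydrogen transfer is also no further along than the oxygen's departure, against the guess that it would be far gone first. Over the whole ring, on average the four forming and breaking bonds stand at 49% of their change in bond order, and the calculation gives a synchronicity of 0.82 at the transition state. The charges I want to remember are -0.68 e on O3 at the transition state and 0.31 e on C2.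

Next the energies, with the convention written down once: the level is B3LYP-D3/TZVP in the gas phase and the energies are given in electronic energy, unless something else is named; a barrier is counted from the separate reactants, each as the data set optimised it on its own. The saddle point and the energies, at B3LYP-D3/TZVP, come from the RGD1 data set, which assigned the saddle point to this reaction with a trained classifier and reports no path followed from it at a DFT level; ours, on the data set's geometries, are the bond orders and charges, at B3LYP-D3(BJ)/def2-SVP. For the forward direction the calculation gives a barrier in electronic energy at B3LYP-D3/TZVP in the gas phase (above the separate reactants, each as the data set optimised it on its own) that comes to 86.0 kcal/mol. Between the two sides it gives a reaction energy in electronic energy at B3LYP-D3/TZVP in the gas phase (between the molecules of the two sides, each as the data set optimised it on its own) that comes to 6.2 kcal/mol. For the way back it gives a reverse barrier of 79.7 kcal/mol in electronic energy at B3LYP-D3/TZVP in the gas phase (above the separate products, each as the data set optimised it on its own).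

Last, item by item against the forecast. On the barrier: the blind forecast of 76.0 kcal/mol for the barrier in electronic energy at B3LYP-D3/TZVP in the gas phase (above the separate reactants, each as the data set optimised it on its own) came out 10.0 kcal/mol too low. On the new carbon-carbon bond: the blind forecast of 2.22 Å for C4-C2 at the transition state came out 0.02 Å too long, which counts as a hit. On the carbon-oxygen bond: the forecast of 1.98 Å for C2-O3 came out 0.06 Å too long, which counts as a hit. On where the transition state lies: the blind forecast that the transition state would be central holds: the saddle point is central.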